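I start from the drawing: `C[N:2]1[C:9](=[O:5])[C:3](=O)[C:4](C2CC2)=[C:7]1C(F)(F)F>>C/[N:2]=[C:7](\C(F)(F)F)[C:4](C1CC1)=[C:3]=O.[C-:9]#[O+:5]`. The forecaster pictured C9 coming off the ring with its oxygen as carbon monoxide. As drawn, from left to right, this step is a loss of carbon monoxide from a pyrrole-2,3-dione to an imidoylketene.

I commit to reading the left side. The ring holds N2, C9, C3, C4 and C7, five atoms. N2 carries a methyl group, C4 a cyclopropyl group and C7 a trifluoromethyl group. C9 and C3 are both carbonyl carbons, and O5 sits on C9. On the right I see two molecules. C9 and O5 are the carbon monoxide. The open chain keeps N2, C7, C4 and C3. Two bonds break: N2-C9 and C9-C3. N2-C7 rises to a double bond. C3-C4 rises to a double bond. C4-C7 drops to a single bond. C9-O5 rises to a triple bond. C3 ends as the ketene carbon.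

Now the two breaking bonds, one at a time. The forecaster reasoned that C9-C3, an acyl-to-acyl bond, would be the weaker partner. It reasoned that stretching this bond should turn C3 into a ketene terminus. N2-C9 was thought to be an amide linkage. The forecaster argued that donation from the nitrogen lone pair should make it resist stretching. The forecaster expected a central transition state. The forecaster reasoned that losing two bonds should cost activation energy before the conjugation of the open chain is in place. The forecaster guessed a number for the barrier and a length for each breaking bond.

Time to check each item. The path has a single stage, and the saddle point has a single imaginary frequency of 216i cm-1.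

I take the nitrogen side. The calculation has N2-C9 measuring 1.38 Å at the reactant end of the path. Next comes N2-C9 measuring 2.10 Å at the transition state. The forecast of 1.72 Å for N2-C9 is 0.38 Å shorter than the calculated value.

Now the carbon side. Here I read C9-C3 measuring 1.56 Å at the reactant end of the path. Beside it stands C9-C3 measuring 2.29 Å at the transition state. The forecast of 2.15 Å for C9-C3 is 0.14 Å shorter than the calculated value and counts as a hit.

How is the stretching shared in the motion over the saddle? N2-C9 makes up 39% of the stretching of the two breaking bonds in the imaginary mode. C9-C3 makes up 61% of the stretching of the two breaking bonds in the imaginary mode.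

How far have the bonds come? I need a measure for that. By bond order is meant the Wiberg bond order in the IAO basis, by charge the IAO charge, at B3LYP-D3(BJ)/def2-SVP. The two breaking bonds stand at a bond order of 0.30 for N2-C9 at the transition state and a bond order of 0.23 for C9-C3. Around the ring I read a bond order of 1.72 for N2-C7, a bond order of 1.47 for C3-C4 and a bond order of 1.14 for C4-C7. At the leaving carbonyl I read a bond order of 2.33 for C9-O5. N2-C9 has made 75% of its change in bond order, and C9-C3 has made 74% of its change in bond order. The two breaking bonds have made 75% of their change in bond order on average. The blind forecast that the transition state would be central does not hold: the saddle point is late.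

Charges next, each atom beside itself. The calculation shows C9 with a charge of 0.37 e at the reactant end of the path. Then I set down C9 with a charge of 0.17 e at the transition state. For the other carbonyl carbon I have C3 with a charge of 0.31 e at the reactant end of the path. Then comes C3 with a charge of 0.44 e at the transition state.

Now the energies. Unless something else is named, an energy here is an electronic energy at ωB97X-D/def2-TZVP on geometries from B3LYP-D3(BJ)/def2-SVP in the gas phase and a barrier is counted from the reactant at its lowest located minimum. For the whole step I write down a reaction energy of 33.8 kcal/mol in electronic energy between the separate, relaxed molecules of the two sides at ωB97X-D/def2-TZVP//B3LYP-D3(BJ)/def2-SVP in the gas phase.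

What does a continuum medium do? Going from the gas phase to the SMD (solvation model based on density) continuum model of toluene at B3LYP-D3(BJ)/def2-SVP, in electronic energy, raises the barrier, counted from the reactant at its lowest located minimum, by 3.4 kcal/mol. Going from the gas phase to the SMD (solvation model based on density) continuum model of acetonitrile at B3LYP-D3(BJ)/def2-SVP, in electronic energy, raises the barrier, counted from the reactant at its lowest located minimum, by 4.9 kcal/mol.

Last comes the height itself. One set of structures, the saddle point and the minima on both sides as optimised at B3LYP-D3(BJ)/def2-SVP, gives a barrier in electronic energy above the reactant at its lowest located minimum in the gas phase of 50.5 kcal/mol at B3LYP-D3(BJ)/def2-SVP, 47.9 kcal/mol at B3LYP-D3(BJ)/6-31G(d), 47.5 kcal/mol at M06-2X/def2-TZVP, 58.4 kcal/mol at PBE0-D3(BJ)/def2-SVP and 51.4 kcal/mol at ωB97X-D/def2-TZVP. The blind forecast of 32.0 kcal/mol for the barrier in electronic energy above the reactant at its lowest located minimum at ωB97X-D/def2-TZVP//B3LYP-D3(BJ)/def2-SVP in the gas phase lies 19.4 kcal/mol under the calculated value.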